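`FC(F)(F)c1ccc([N:7]=[N+:3]=[N-:4])cc1.CO[CH:1]=[CH2:5]`

Five atoms make up the ring in which the bonds change: the three nitrogens N7, N3 and N4 of the azide `[N-:4]=[N+:3]=[N:7]c1ccc(C(F)(F)F)cc1` and the two carbons C1 and C5 of the alkene `[CH2:5]=[CH:1]OC`. N7 carries the aromatic ring with its trifluoromethyl group, N3 stands in the middle of the chain, and N4 is the terminal nitrogen. C1 carries the methoxy group, and C5 is the methylene end.

What do the two paths have in common? Each joins both ends of the azide chain to both carbons of the alkene, and each closes a ring of five atoms. In each drawn product, C1-C5 drops to a single bond and N7-N3 drops to a single bond, while a double bond remains between N3 and N4.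

In what do they differ? The fork lies in which carbon meets which nitrogen. On the path named substituted carbon at terminal nitrogen, N4-C1 and N7-C5 form: `FC(F)(F)c1ccc([N:7]=[N+:3]=[N-:4])cc1.CO[CH:1]=[CH2:5]>>CO[C@H:1]1[N:4]=[N:3][N:7](c2ccc(C(F)(F)F)cc2)[CH2:5]1`. The product is `CO[C@@H:1]1[CH2:5][N:7](c2ccc(C(F)(F)F)cc2)[N:3]=[N:4]1`, with one ring atom between the two substituted positions. On the path named substituted carbon at substituted nitrogen, N7-C1 and N4-C5 form: `FC(F)(F)c1ccc([N:7]=[N+:3]=[N-:4])cc1.CO[CH:1]=[CH2:5]>>CO[C@@H:1]1[N:7](c2ccc(C(F)(F)F)cc2)[N:3]=[N:4][CH2:5]1`. The product is `CO[C@H]1CN=NN1c1ccc(C(F)(F)F)cc1`, where the two substituted ring atoms are directly bonded to each other.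

Three matters stand open. What do the two transition states look like? How high is each barrier? What sets the two saddle points apart?

The geometry comes up for discussion now, and charges will join it further on: the bond orders are of Wiberg's kind, in the IAO basis and the charges are IAO charges, at B3LYP-D3(BJ)/def2-SVP. What lengths do the new bonds have at each saddle point? One saddle point has N7-C5 at 2.13 Å and N4-C1 at 2.16 Å at the transition state of the substituted carbon at terminal nitrogen path. The other has N7-C1 at 2.28 Å and N4-C5 at 2.05 Å at the transition state of the substituted carbon at substituted nitrogen path.

Which of the new bonds has come further on the path with the unequal pair? N4-C5 is further along than N7-C1 at the transition state of the substituted carbon at substituted nitrogen path. And where along the reaction coordinate do the saddle points stand? The transition state is early in both paths.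

How high are the barriers? Both paths start from the same two molecules. For the energies, what follows is electronic energy at ωB97M-V/def2-TZVP on geometries from B3LYP-D3(BJ)/def2-SVP in the gas phase wherever nothing else is named, with each barrier counted from the separated molecules. Between the two paths, from the substituted carbon at terminal nitrogen path to the substituted carbon at substituted nitrogen path the barrier in electronic energy above the separated molecules at ωB97M-V/def2-TZVP//B3LYP-D3(BJ)/def2-SVP in the gas phase goes down by 4.8 kcal/mol, from 23.6 kcal/mol to 18.8 kcal/mol. As a verdict on these two barriers, the substituted carbon at substituted nitrogen path is favoured over the substituted carbon at terminal nitrogen path, of the paths computed. The geometry calculation supplies a second pair of values: the barrier in electronic energy above the separated molecules at B3LYP-D3(BJ)/def2-SVP in the gas phase on the substituted carbon at terminal nitrogen path, 16.9 kcal/mol, is higher than that on the substituted carbon at substituted nitrogen path, 11.8 kcal/mol.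

What of the finished rings? For the two products, the reaction energy in electronic energy between the separate, relaxed molecules of the two sides at ωB97M-V/def2-TZVP//B3LYP-D3(BJ)/def2-SVP in the gas phase on the substituted carbon at terminal nitrogen path, -29.8 kcal/mol, is higher than that on the substituted carbon at substituted nitrogen path, -32.2 kcal/mol.

What sets the saddle points apart in their charges? The nitrogen bearing the aromatic ring is the place to start. The charge on N7 at the transition state of the substituted carbon at substituted nitrogen path, -0.23 e, is more negative than that at the transition state of the substituted carbon at terminal nitrogen path, -0.16 e. The terminal nitrogen comes next: the charge on N4 at the transition state of the substituted carbon at terminal nitrogen path, -0.19 e, is more negative than that at the transition state of the substituted carbon at substituted nitrogen path, -0.15 e.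

And the two alkene carbons? One saddle point carries -0.27 e on C5 at the transition state of the substituted carbon at terminal nitrogen path and 0.07 e on C1. The other carries -0.35 e on C5 at the transition state of the substituted carbon at substituted nitrogen path and 0.13 e on C1.

Does the barrier go along with the charge on N7 at the transition state?

In this pair the lower barrier in electronic energy above the separated molecules at ωB97M-V/def2-TZVP//B3LYP-D3(BJ)/def2-SVP in the gas phase goes with the more negative charge on N7 at the transition state.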